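`CO[C:4]1=[CH:2][CH:6]=[CH:8][C@@H:5]1[SiH3:1]>>CO[C@@:4]1([SiH3:1])[CH:2]=[CH:6][CH:8]=[CH:5]1`

`COc1cccc([C:4]2=[CH:2][CH:6]=[CH:8][C@@H:5]2[SiH3:1])c1>>COc1cccc([C@@:4]2([SiH3:1])[CH:2]=[CH:6][CH:8]=[CH:5]2)c1`

As drawn, from left to right, either reaction is a [1,5]-sigmatropic shift of a silyl group around a cyclopentadiene ring.

Same core in both: a five-membered carbon ring, a cyclopentadiene, with a silyl group on its one saturated ring carbon. In the methoxy member and the 3-methoxyphenyl member alike, the ring runs C4, C2, C6, C8, C5 and back to C4, and the reactant has its double bonds at C4-C2 and C6-C8. Si1 sits on C5, which also carries one hydrogen. C4 and C5 are direct ring neighbours. One bond forms and one breaks: Si1-C4 forms, Si1-C5 breaks. In the ring, C4-C2 drops to a single bond, C6-C8 drops to a single bond, C2-C6 rises to a double bond and C5-C8 rises to a double bond. The one change is the group on C4, an atom that gains a bond. The methoxy member has a methoxy group there, attached through oxygen. The 3-methoxyphenyl member has a phenyl ring there, attached through a ring carbon, with a methoxy group meta to that attachment. Each product is again a cyclopentadiene, now with C4 as the saturated ring carbon, carrying both the silyl group and the varied group.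

Either member's barrier starts from the reactant at its lowest located minimum; which barrier is the lower is said only for gaps over 1.0 kcal/mol; both kinds of energy are asked on one set of geometries, optimised at B3LYP-D3(BJ)/def2-SVP, with the harmonic frequencies from there; the level B3LYP-D3(BJ)/def2-SVP and the gas phase hold for every barrier here; for the free energies every molecule counts as an ideal gas at 1 atm and 298.15 K.

In electronic energy, the methoxy member has a barrier of 20.9 kcal/mol and the 3-methoxyphenyl member one of 17.0 kcal/mol; between the two lies a gap of 3.9 kcal/mol, the 3-methoxyphenyl member being the lower.

The methoxy member's barrier stands at 21.2 kcal/mol and the 3-methoxyphenyl member's at 17.1 kcal/mol in free energy: the 3-methoxyphenyl member has the lower one, by 4.1 kcal/mol.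

The change from electronic energy to free energy moves the methoxy member's barrier by +0.3 kcal/mol and the 3-methoxyphenyl member's by +0.1 kcal/mol: the gap (the 3-methoxyphenyl member's barrier less the methoxy member's) goes from -3.9 kcal/mol to -4.1 kcal/mol and so moves by 0.2 kcal/mol.

Taking the counted pairs of the class together, 132 pairs of 107 reactions, 0.5 kcal/mol is the median size of a barrier's move and 0.3 kcal/mol that of a gap's; eight of ten gaps move by 0.6 kcal/mol or less; counted over the 98 pairs whose gap is called in electronic energy: the same order in free energy in 93, the other order in none, too close to call in 5; the count holds this pair too.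

Turning to a further pair of the class, the gap in free energy is usually found within 0.6 kcal/mol of the gap in electronic energy; the barriers themselves move somewhat further: 0.5 kcal/mol in the median against 0.3 kcal/mol, less than twice as far; none of these numbers says how accurate the harmonic treatment is.

The gap of this pair moves by 0.2 kcal/mol, which lies within the 0.6 kcal/mol of eight in ten; the order of the two holds, with the 3-methoxyphenyl member the lower in electronic energy as in free energy.

How often such an estimate holds was counted on some computed cases of the class; for further cases it may hold less often.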